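Before any barrier is worth asking about, what exactly sits on the reacting atoms? The reaction as drawn is `FC(F)(F)[C@@H:6]1[CH:9]=[CH:8][C@H:1]1c1ccccc1>>FC(F)(F)/[CH:6]=[CH:9]/[CH:8]=[CH:1]/c1ccccc1`. In the reactant the trifluoromethyl group stands on C6 and the phenyl group on C1, and each of these two carbons also carries one hydrogen. The ring as drawn has four carbon atoms, C6, C9, C8 and C1, with its double bond between C9 and C8. C6 and C1 are joined by a single bond, and the product lacks that bond: there the trifluoromethyl group and the phenyl group stand on the two ends of an open chain of four carbons. The step drawn here, read from left to right, is an electrocyclic ring opening of a cyclobutene. Reading the two drawings side by side, C6-C1 breaks, C6-C9 rises to a double bond, C8-C1 rises to a double bond, and C9-C8 drops to a single bond.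

A sceptic then has to ask what any energy for this step rests on. The saddle point and the minima on both sides were optimised at B3LYP-D3(BJ)/def2-SVP, and every other level named below is a single point on those same structures. Here the level is B3LYP-D3(BJ)/def2-SVP in the gas phase, energies are told in electronic energy and a barrier is measured from the reactant at its lowest located minimum, save where something else is named. Two questions stay open. How far does the barrier differ from one level to the next? And does the reaction energy differ as well?

Three further levels come in, taken by name: B3LYP/6-31G(d), M06-2X/def2-TZVP and ωB97X-D/6-311+G(d,p). What does going to the first of them do to the barrier? From B3LYP-D3(BJ)/def2-SVP to B3LYP/6-31G(d)//B3LYP-D3(BJ)/def2-SVP the barrier, counted from the reactant at its lowest located minimum, falls by 1.2 kcal/mol; both barriers are in electronic energy in the gas phase. And going to the second? From B3LYP-D3(BJ)/def2-SVP to M06-2X/def2-TZVP//B3LYP-D3(BJ)/def2-SVP the barrier, counted from the reactant at its lowest located minimum, rises by 3.7 kcal/mol; both barriers are in electronic energy in the gas phase. And going to the third? From B3LYP-D3(BJ)/def2-SVP to ωB97X-D/6-311+G(d,p)//B3LYP-D3(BJ)/def2-SVP the barrier, counted from the reactant at its lowest located minimum, rises by 5.0 kcal/mol; both barriers are in electronic energy in the gas phase.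

A difference tells little until its endpoints are on the table. What, then, are the barriers themselves? The geometry's own level gives the step a 28.0 kcal/mol barrier at B3LYP-D3(BJ)/def2-SVP in the gas phase, in electronic energy, above the reactant at its lowest located minimum. Taking the others in the same order, the step has a 26.8 kcal/mol barrier at B3LYP/6-31G(d)//B3LYP-D3(BJ)/def2-SVP in the gas phase, in electronic energy, above the reactant at its lowest located minimum. Next stands a 31.7 kcal/mol barrier at M06-2X/def2-TZVP//B3LYP-D3(BJ)/def2-SVP in the gas phase, in electronic energy, above the reactant at its lowest located minimum. The third entry is a 33.0 kcal/mol barrier at ωB97X-D/6-311+G(d,p)//B3LYP-D3(BJ)/def2-SVP in the gas phase, in electronic energy, above the reactant at its lowest located minimum.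

What of the other end of the path, where the open chain lies? The same check applies to the reaction energy, in the same order. The geometry's own level gives a -15.0 kcal/mol reaction energy at B3LYP-D3(BJ)/def2-SVP in the gas phase, in electronic energy, between the reactant and the product, each at its lowest located minimum. Beside it stands a -17.5 kcal/mol reaction energy at B3LYP/6-31G(d)//B3LYP-D3(BJ)/def2-SVP in the gas phase, in electronic energy, between the reactant and the product, each at its lowest located minimum. Next comes a -12.2 kcal/mol reaction energy at M06-2X/def2-TZVP//B3LYP-D3(BJ)/def2-SVP in the gas phase, in electronic energy, between the reactant and the product, each at its lowest located minimum. The third entry is a -9.3 kcal/mol reaction energy at ωB97X-D/6-311+G(d,p)//B3LYP-D3(BJ)/def2-SVP in the gas phase, in electronic energy, between the reactant and the product, each at its lowest located minimum.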